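At the reactant end of the path stands one molecule, `C=[C:5]([CH2:2][C:8](N)=O)[O:6]O`. Its carbon C5 carries three things: a terminal methylene group through a double bond, a hydroperoxy group through O6, and the methylene carbon C2. C2 is in turn bonded to C8, the carbonyl carbon of a primary amide. The reaction as drawn, with labels on the reacting atoms, is `C=[C:5]([O:6]O)[CH2:2][C:8](N)=O>>C=[C:5]=[CH2:2].N[C:8](=O)[O:6]O`.

Reading the two sides against each other settles which bonds are involved. Two bonds break, C2-C8 and C5-O6; one forms, C8-O6; and C2-C5 rises to a double bond. The hydroperoxy oxygen O6 thus passes from C5 to C8, and the oxygen-oxygen bond stays in place. C2, C5 and the terminal methylene carbon make up the allene `C=[C:5]=[CH2:2]`, while C8 keeps its nitrogen and its carbonyl oxygen and now bears O6 in `N[C:8](=O)[O:6]O`. At the transition state the reacting atoms C2, C5, O6 and C8 form a ring of four atoms.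

The structures leave three matters open. How high is the climb? Where along the path does the transition state lie? And do the bonds change together or one after the other?

For what follows, barriers are counted from the minimum at the reactant end of the path; unless something else is named they are given in electronic energy, in the gas phase, at B3LYP-D3(BJ)/def2-SVP. Throughout, bond orders are Wiberg bond orders in the IAO basis.

The atoms to watch are O6, with its two carbon neighbours C5 and C8, and the link between C2 and C8. At 1% of the stretch of the path in which the bonds change the electronic energy at B3LYP-D3(BJ)/def2-SVP in the gas phase is 18.9 kcal/mol above the minimum at the reactant end of the path, with C8-O6 at 2.12 Å (bond order 0.08), C2-C8 at 1.57 Å (0.92), C5-O6 at 1.41 Å (0.96).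

The next place to look is the saddle point, with the same three bonds in view. The transition state lies at 56% of the stretch of the path in which the bonds change. At 56% of the stretch of the path in which the bonds change the electronic energy at B3LYP-D3(BJ)/def2-SVP in the gas phase is 77.5 kcal/mol above the minimum at the reactant end of the path, with C8-O6 at 1.63 Å (bond order 0.60), C2-C8 at 2.06 Å (0.38), C5-O6 at 1.89 Å (0.37). The climb to this saddle point comes out as a 77.5 kcal/mol barrier in electronic energy above the minimum at the reactant end of the path at B3LYP-D3(BJ)/def2-SVP in the gas phase. Beside it stands a 79.5 kcal/mol barrier in electronic energy above the minimum at the reactant end of the path at ωB97M-V/def2-TZVP//B3LYP-D3(BJ)/def2-SVP in the gas phase. Judged by how far the bond changes have come, the transition state is late.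

The question of sequence comes next. The path has a single stage, and along the path C8-O6 and C2-C8 change together. Each of the three bonds has its own midpoint on the path: C8-O6 reaches half of its change at 49% of the stretch of the path in which the bonds change, C2-C8 reaches half of its change at 51% of that stretch, and C5-O6 reaches half of its change at 49% of that stretch.

The point to look at now lies on the product side of the saddle point, and the three bonds remain the ones to read. At 99% of the stretch of the path in which the bonds change the electronic energy at B3LYP-D3(BJ)/def2-SVP in the gas phase is 44.5 kcal/mol above the minimum at the reactant end of the path, with C8-O6 at 1.41 Å (bond order 0.91), C2-C8 at 2.57 Å (0.02), C5-O6 at 2.33 Å (0.03). The point at 99% of that stretch is not the path's end: its energy stands 21.5 kcal/mol above the minimum at the product end of the path. The whole step carries a reaction energy in electronic energy between the minima at the two ends of the path at B3LYP-D3(BJ)/def2-SVP in the gas phase that comes to 23.0 kcal/mol.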